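Student: What has to happen for this azide and this nitrile to end up in one ring?

Tutor: Start with the bonds to be made, and read them off the reaction as drawn: `COC(=O)C[N:5]=[N+:8]=[N-:9].FC(F)(F)[C:7]#[N:6]>>COC(=O)C[n:5]1[n:8][n:9][n:6][c:7]1C(F)(F)F`. Two bonds form, N5-C7 and N9-N6. As drawn, from left to right, this step is a 1,3-dipolar cycloaddition of an organic azide to a nitrile. Nothing has to break outright: N8-N9 and C7-N6 remain as bonds of the new ring.

Now take the atoms one at a time. On the left stands `COC(=O)C[N:5]=[N+:8]=[N-:9]`, a chain with three nitrogens in a row, N5, N8 and N9, joined by double bonds as drawn. N5 carries the methylene group, which is joined to the ester group. N8 is the middle nitrogen and bears the formal positive charge, and N9 is the terminal nitrogen with the formal negative charge. On the right stands `[N:6]#[C:7]C(F)(F)F`, where C7 carries the trifluoromethyl group and is joined to N6 by a triple bond. So each molecule brings two ends to the ring: the azide offers N5 and N9, and the nitrile offers C7 and N6.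

The product, `COC(=O)C[n:5]1[n:8][n:9][n:6][c:7]1C(F)(F)F`, carries a five-membered ring. Going round it, the atoms run N5, N8, N9, N6, C7, and back to N5. The trifluoromethyl group stays on C7, and the methylene group stays on N5.

To walk the path we need two conventions. The level is B3LYP-D3(BJ)/def2-SVP in the gas phase and the energies are given in electronic energy, unless something else is named; a barrier is counted from the complex of the two partners. By bond order is meant the Wiberg bond order in the IAO basis, by charge the IAO charge.

Look at N5-C7 and N9-N6 where the stretch of changing bonds opens. At 1% of the stretch of the path in which the bonds change the electronic energy at B3LYP-D3(BJ)/def2-SVP in the gas phase is 8.0 kcal/mol above the complex of the two partners, with N5-C7 at 2.32 Å (bond order 0.10), N9-N6 at 2.61 Å (0.05).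

Where does the transition state lie? The transition state comes at 40% of the stretch of the path in which the bonds change.

How high is the barrier? The calculation arrives at a barrier in electronic energy above the complex of the two partners at B3LYP-D3(BJ)/def2-SVP in the gas phase that comes to 18.1 kcal/mol. Right beside it stands a barrier in electronic energy above the complex of the two partners at ωB97M-V/def2-TZVP//B3LYP-D3(BJ)/def2-SVP in the gas phase that comes to 21.7 kcal/mol.

And how far have the two forming bonds come at the transition state? The two forming bonds have made 28% of their change in bond order at the transition state, on average: by that measure (under 40% early, over 60% late) it is early; where it lies on the way, in per cent of the stretch, is another measure. Along the path the bonds change in one stage.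

Now look at N5-C7 and N9-N6 at the close of the stretch. At 99% of the stretch of the path in which the bonds change the electronic energy at B3LYP-D3(BJ)/def2-SVP in the gas phase is 25.5 kcal/mol below the complex of the two partners, with N5-C7 at 1.38 Å (bond order 1.19), N9-N6 at 1.42 Å (1.22). The point at 99% of that stretch is not the path's end: its energy stands 6.7 kcal/mol above the minimum at the product end of the path. The step carries a reaction energy of -32.2 kcal/mol in electronic energy between the minima at the two ends of the path at B3LYP-D3(BJ)/def2-SVP in the gas phase.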